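In the step `Fc1ccccc1[C:2]1=[C:6](C(F)(F)F)[CH2:1][C:9](=[O:8])[CH2:7]1>>[O+:8]#[C-:9].Fc1ccccc1[C:2](=[CH2:7])[C:6](C(F)(F)F)=[CH2:1]`, the reacting carbon C9 carries the oxygen O8 of a ketone and stands between the methylene carbons C1 and C7. One bond away from C7 lies C2, which bears a fluorophenyl group whose fluorine stands ortho to the point of attachment. One bond away from C1 lies C6, which bears a trifluoromethyl group. C2 and C6 are joined to each other by a double bond, and the atoms C1, C9, C7, C2 and C6 make up a five-membered ring. The step drawn here, read from left to right, is a cheletropic loss of carbon monoxide from a cyclic ketone to a diene.

The left side holds one molecule, this ketone; the right side holds two, carbon monoxide and an open-chain diene. Carbon monoxide consists of C9 and O8, drawn with a triple bond, a formal positive charge on O8 and a formal negative charge on C9. In the ketone, C9-O8 is drawn as a double bond. Two bonds break: C7-C9 and C1-C9. The two are different as drawn: C7-C9 lies on the side of the fluorophenyl group, C1-C9 on the side of the trifluoromethyl group. With both gone, C9 has no carbon partner and the ring is open. No bond joins two atoms that stood apart in the ketone; what is new on the product side is the order of bonds already present. C7-C2 rises to a double bond. C6-C1 rises to a double bond as well. C2-C6 drops to a single bond, and it is the link between the inner carbons of the diene. C1 and C7, each with its two hydrogens, are the methylene ends of that diene. A reaction energy is the difference between the separate, relaxed molecules of the two sides; electronic energies in the gas phase are used throughout; both levels are run on one set of geometries, from B3LYP-D3(BJ)/def2-SVP. This step's reaction energy is 32.9 kcal/mol at B3LYP-D3(BJ)/def2-SVP and 25.7 kcal/mol at B3LYP-D3(BJ)/def2-TZVP: the reaction energy shifts by -7.2 kcal/mol. Among the 454 steps counted for this class, shifts run from -6.9 kcal/mol to -5.6 kcal/mol in eight cases of ten, with a median of -6.3 kcal/mol; this step, one of those counted, lies under that span. As to a further step of the class, its reaction energy at B3LYP-D3(BJ)/def2-SVP less 6.3 kcal/mol stands for the one at B3LYP-D3(BJ)/def2-TZVP, give or take 0.7 kcal/mol, that span's farthest reach from its median; that margin is on the change of level alone. For this step the rule yields 32.9 kcal/mol less 6.3 kcal/mol, that is 26.6 kcal/mol, where B3LYP-D3(BJ)/def2-TZVP gives 25.7 kcal/mol; the difference, 0.9 kcal/mol, is outside the margin.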